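`C[N-:1][N+:5]#[C:7]C(F)(F)F.CCC(=O)/[CH:8]=[CH:4]\C`

Two molecules stand on the left of the drawing. In the nitrile imine, the chain of atoms runs N1, N5, C7. N1 carries a methyl group and the formal negative charge. N5 carries the formal positive charge and no substituent. C7 carries a trifluoromethyl group and is joined to N5 by a triple bond. In the alkene, C4 and C8 are the two carbons of the double bond: C4 carries a methyl group, and C8 carries the carbonyl group of an ethyl ketone. The carbonyl carbon is a direct neighbour of C8. The reaction as drawn is `C[N-:1][N+:5]#[C:7]C(F)(F)F.CCC(=O)/[CH:8]=[CH:4]\C>>CCC(=O)[C@@H:8]1[N:1](C)[N:5]=[C:7](C(F)(F)F)[C@@H:4]1C`. The step drawn here, read from left to right, is a 1,3-dipolar cycloaddition of a nitrile imine to an alkene. Two bonds form, C7-C4 and N1-C8. On the right of the drawing, C7, C4, C8, N1 and N5 make up a five-membered ring. C7-N5 is drawn double there, C4-C8 drops to a single bond, and the formal charges are gone.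

For the energies along the path, unless something else is named, barriers are counted from the complex of the two partners and given in electronic energy, in the gas phase, at B3LYP-D3(BJ)/def2-SVP. For the changing bonds, the bond orders are of Wiberg's kind, in the IAO basis. The path runs in one stage. The pairs of atoms to look at along the path are C7 with C4 and N1 with C8. 25% into the stretch of the path in which the bonds change, the electronic energy at B3LYP-D3(BJ)/def2-SVP in the gas phase stands at 5.7 kcal/mol above the complex of the two partners; C7-C4 is 2.37 Å long (bond order 0.21), N1-C8 is 2.53 Å long (0.13).

How high is the barrier? The calculation gives a 5.9 kcal/mol barrier above the complex of the two partners, in electronic energy at B3LYP-D3(BJ)/def2-SVP in the gas phase. Beside it stands an 8.9 kcal/mol barrier above the complex of the two partners, in electronic energy at ωB97M-V/def2-TZVP//B3LYP-D3(BJ)/def2-SVP in the gas phase. Where does the transition state lie? 30% of the stretch of the path in which the bonds change lies before the transition state. Is it early or late by the change in bond order? The two forming bonds have made 21% of their change in bond order at the transition state, on average: by that measure (under 40% early, over 60% late) it is early; where it lies on the way, in per cent of the stretch, is another measure. In this transition state the reacting atoms form a ring of five atoms, and the shape is s-trans: the oxygen of the carbonyl group on C8 lies on the side of its bond to C8 away from the double bond C4-C8.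

The next bonds to read are C7-C4 and N1-C8. 97% into the stretch of the path in which the bonds change, the electronic energy at B3LYP-D3(BJ)/def2-SVP in the gas phase stands at 44.4 kcal/mol below the complex of the two partners; C7-C4 is 1.58 Å long (bond order 0.96), N1-C8 is 1.64 Å long (0.87). The point at 97% of that stretch is not the path's end: its energy stands 15.7 kcal/mol above the minimum at the product end of the path. The computed step has a -60.1 kcal/mol reaction energy between the minima at the two ends of the path, in electronic energy at B3LYP-D3(BJ)/def2-SVP in the gas phase.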